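Start with the drawing alone, taking the dimethoxymethyl member as its reaction is written: `COC(OC)[C:2]1=[C:8](C)[CH2:1][N:9]=[N:7][CH2:5]1>>COC(OC)[C:2]([C:8](C)=[CH2:1])=[CH2:5].[N:9]#[N:7]`. The drawn ring has six atoms, four carbons and two nitrogens. C1-N9 and C5-N7 break and dinitrogen leaves, while C2-C5 and C1-C8 rise to double bonds, N7-N9 rises to a triple bond and C8-C2 drops to a single bond. A methyl group sits on C8, next to C1. C2 carries the group that varies, and C2 is bonded to C5, an atom that loses a bond. The other member, `CCOC(=O)[C:2]1=[C:8](C)[CH2:1][N:9]=[N:7][CH2:5]1`, has an ethoxycarbonyl group on C2, and everything else stays as drawn.

What should that swap do to the barrier? The forecaster reasoned that the saturated carbon of the dimethoxymethyl group could not conjugate with the pi density spreading over C2 and C5 at the transition state. It reasoned that the ethoxycarbonyl group would take up that density and that this stabilization would grow toward the conjugated product. The forecaster expected the ethoxycarbonyl member to have the lower barrier. It reasoned that an early transition state and the one-atom distance to the breaking bonds would keep the gap limited.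

The barriers next. The level is ωB97M-V/def2-TZVP//B3LYP-D3(BJ)/def2-SVP in the gas phase and the energies are given in electronic energy, unless something else is named; a barrier is counted from the reactant at its lowest located minimum. The blind forecast that the ethoxycarbonyl member would have the lower barrier holds: the barrier in electronic energy above the reactant at its lowest located minimum at ωB97M-V/def2-TZVP//B3LYP-D3(BJ)/def2-SVP in the gas phase for the ethoxycarbonyl member, 14.2 kcal/mol, is lower than that for the dimethoxymethyl member, 15.8 kcal/mol. The blind forecast of 1.5 kcal/mol for the gap by which the ethoxycarbonyl member would lie below the other, both barriers taken in electronic energy above the reactant at its lowest located minimum at ωB97M-V/def2-TZVP//B3LYP-D3(BJ)/def2-SVP in the gas phase, came out 0.1 kcal/mol too small, which counts as a hit. The barrier in electronic energy above the reactant at its lowest located minimum at ωB97M-V/def2-TZVP//B3LYP-D3(BJ)/def2-SVP in the gas phase of the dimethoxymethyl member lies 1.6 kcal/mol above that of the ethoxycarbonyl member.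

What has to be known about the two transition states? By bond order is meant the Wiberg bond order in the IAO basis, by charge the IAO charge, at B3LYP-D3(BJ)/def2-SVP. C5 is bonded to C2, the atom with the varied group. How far has C5-N7 come? The share of its change in bond order that C5-N7 has made at the transition state of the ethoxycarbonyl member, 33%, is smaller than that at the transition state of the dimethoxymethyl member, 40%. And C1-N9, on the other side of the ring? The share of its change in bond order that C1-N9 has made at the transition state of the ethoxycarbonyl member, 46%, is larger than that at the transition state of the dimethoxymethyl member, 39%. Within one member the two bonds can be set side by side: C5-N7 and C1-N9 are about equally far along at the transition state of the dimethoxymethyl member.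

What charge sits on the atoms that part? The charge on C5 at the transition state of the ethoxycarbonyl member, -0.19 e, is more positive than that at the transition state of the dimethoxymethyl member, -0.22 e. At the other carbon the two members have C1 with a charge of -0.24 e at the transition state of the ethoxycarbonyl member and C1 with a charge of -0.22 e at the transition state of the dimethoxymethyl member. Among the nitrogens, the charge on N7 at the transition state of the dimethoxymethyl member, -0.08 e, is more negative than that at the transition state of the ethoxycarbonyl member, -0.04 e, and the charge on N9 at the transition state of the ethoxycarbonyl member, -0.06 e, and that at the transition state of the dimethoxymethyl member, -0.07 e, are about the same.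

Where does the step end, once dinitrogen has left? The reaction energy in electronic energy between the separate, relaxed molecules of the two sides at ωB97M-V/def2-TZVP//B3LYP-D3(BJ)/def2-SVP in the gas phase for the dimethoxymethyl member, -33.3 kcal/mol, is lower than that for the ethoxycarbonyl member, -31.8 kcal/mol. At this level, the forecaster's guess that the stabilization by the ethoxycarbonyl group would grow toward the product does not hold.

One check remains: how far do the two barriers hang on the method? The barrier in electronic energy above the reactant at its lowest located minimum at B3LYP-D3(BJ)/def2-SVP in the gas phase for the ethoxycarbonyl member, 11.1 kcal/mol, is lower than that for the dimethoxymethyl member, 12.3 kcal/mol.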